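I read the drawing. `CC(C)C/[CH:2]=[CH:9]/[CH2:4][B:5](C)C>>CC(C)C[C@@H:2]([B:5](C)C)[CH:9]=[CH2:4]` Boron sits on C4, a methylene end, and carries two methyl groups. C4 is bonded to C9. C9 is double-bonded to C2. C2 bears one hydrogen and the isobutyl chain. On the right, boron sits on C2, and C9 and C4 make a terminal vinyl group. I commit to the bond changes. B5-C2 forms and B5-C4 breaks. C9-C2 drops to a single bond. C4-C9 rises to a double bond. As drawn, from left to right, this step is a 1,3-borotropic shift of an allylboron compound.

What would this cost? The forecaster reasoned that the empty orbital on boron would let boron reach C2 with its bond to C4 still largely intact. It reasoned that no bond would have to break completely at the start. It expected the two methyl groups and the isobutyl chain to add only a minor penalty. The forecaster concluded that all this should keep the barrier down.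

And the two ends? The forecaster reasoned that the internal alkene of the reactant would be worth more than the terminal vinyl group of the product. It expected the boron on the secondary carbon to gain something from the extra alkyl neighbour, which is probably a mistake, as boron normally prefers the less substituted carbon. It concluded that the product should lie above the reactant.

Now I need energies. Unless something else is named, an energy here is an electronic energy at ωB97M-V/def2-TZVP on geometries from B3LYP-D3(BJ)/def2-SVP in the gas phase, and a barrier is counted from the reactant at its lowest located minimum. How high is the saddle point? With the saddle point and the minima on both sides kept as optimised at B3LYP-D3(BJ)/def2-SVP, the barrier in electronic energy above the reactant at its lowest located minimum in the gas phase comes to 15.2 kcal/mol at B3LYP-D3(BJ)/def2-SVP, 11.3 kcal/mol at M06-2X/def2-TZVP, 12.4 kcal/mol at ωB97X-D/def2-SVP and 12.9 kcal/mol at ωB97M-V/def2-TZVP. As to the climb, the blind forecast of 15.0 kcal/mol for the barrier in electronic energy above the reactant at its lowest located minimum at ωB97M-V/def2-TZVP//B3LYP-D3(BJ)/def2-SVP in the gas phase was 2.1 kcal/mol too high.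

I take the shifts one at a time. Going from B3LYP-D3(BJ)/def2-SVP to M06-2X/def2-TZVP//B3LYP-D3(BJ)/def2-SVP, in electronic energy in the gas phase, lowers the barrier, counted from the reactant at its lowest located minimum, by 3.9 kcal/mol. Going from B3LYP-D3(BJ)/def2-SVP to ωB97X-D/def2-SVP//B3LYP-D3(BJ)/def2-SVP, in electronic energy in the gas phase, lowers the barrier, counted from the reactant at its lowest located minimum, by 2.8 kcal/mol.

I move on to where the step leads. The calculation gives a 4.2 kcal/mol reaction energy in electronic energy between the minima at the two ends of the path at B3LYP-D3(BJ)/def2-SVP in the gas phase. The step has a 3.9 kcal/mol reaction energy in electronic energy between the minima at the two ends of the path at ωB97M-V/def2-TZVP//B3LYP-D3(BJ)/def2-SVP in the gas phase. It also has a 2.9 kcal/mol reaction energy in electronic energy between the separate, relaxed molecules of the two sides at ωB97M-V/def2-TZVP//B3LYP-D3(BJ)/def2-SVP in the gas phase. On the balance of the two sides, the blind forecast of 3.5 kcal/mol for the reaction energy in electronic energy between the separate, relaxed molecules of the two sides at ωB97M-V/def2-TZVP//B3LYP-D3(BJ)/def2-SVP in the gas phase was 0.6 kcal/mol too high, which counts as a hit.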